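Notes to self on the allyl cyanate step, starting from the drawn reactant `CO[Si](OC)(OC)[C@H:3]([CH:1]=[CH2:2])[O:6][C:7]#[N:9]`. C3 is the carbon to look at: it carries the trimethoxysilyl group, one hydrogen, the vinyl group made of C1 and C2, and the oxygen O6. O6 is tied to C7, and C7 is triply bonded to the terminal nitrogen N9. C2 is an unsubstituted methylene end.

The product is `CO[Si](OC)(OC)/[CH:3]=[CH:1]/[CH2:2][N:9]=[C:7]=[O:6]`. Reading one drawing against the other gives the bookkeeping. N9-C2 forms. O6-C3 breaks. C3-C1 rises to a double bond, and C1-C2 drops to a single bond. In the heteroatom part, C7-O6 rises to a double bond and N9-C7 drops to a double bond, so the cyanate ends as an isocyanate hanging on C2 through nitrogen. The silyl group stays on C3, which now belongs to the alkene. At the saddle point the reacting atoms C3, C1, C2, N9, C7 and O6 form a ring of six atoms.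

All structures, meaning the saddle point and the minima on both sides, were optimised at B3LYP-D3(BJ)/def2-SVP in the gas phase; every other level here is a single point on those structures.

Questions to keep open while reading on. How high is the barrier at the geometry's own level? What does each of the other levels make of it? Does the reaction energy differ from level to level?

Convention before any energy: unless something else is named, an energy here is an electronic energy at B3LYP-D3(BJ)/def2-SVP in the gas phase, and a barrier is counted from the reactant at its lowest located minimum.

For the geometry's own level, the calculation finds a barrier in electronic energy above the reactant at its lowest located minimum at B3LYP-D3(BJ)/def2-SVP in the gas phase that comes to 11.9 kcal/mol. The accompanying value for the whole step is a reaction energy in electronic energy between the separate, relaxed molecules of the two sides at B3LYP-D3(BJ)/def2-SVP in the gas phase that comes to -34.0 kcal/mol.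

Next the other level with the same functional name in it, which returns a barrier in electronic energy above the reactant at its lowest located minimum at B3LYP/6-31G(d)//B3LYP-D3(BJ)/def2-SVP in the gas phase that comes to 11.2 kcal/mol. As for the shift, in electronic energy in the gas phase, the change from B3LYP-D3(BJ)/def2-SVP to B3LYP/6-31G(d)//B3LYP-D3(BJ)/def2-SVP moves the barrier, counted from the reactant at its lowest located minimum, by 0.7 kcal/mol, which counts as about the same. For the two sides of the step, this single point has a reaction energy in electronic energy between the separate, relaxed molecules of the two sides at B3LYP/6-31G(d)//B3LYP-D3(BJ)/def2-SVP in the gas phase that comes to -33.7 kcal/mol.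

Then the remaining level, where the single points yield a barrier in electronic energy above the reactant at its lowest located minimum at ωB97X-D/def2-TZVP//B3LYP-D3(BJ)/def2-SVP in the gas phase that comes to 16.0 kcal/mol. Its value for the two sides is a reaction energy in electronic energy between the separate, relaxed molecules of the two sides at ωB97X-D/def2-TZVP//B3LYP-D3(BJ)/def2-SVP in the gas phase that comes to -33.9 kcal/mol. Against the geometry's own level, in electronic energy in the gas phase, the change from B3LYP-D3(BJ)/def2-SVP to ωB97X-D/def2-TZVP//B3LYP-D3(BJ)/def2-SVP raises the barrier, counted from the reactant at its lowest located minimum, by 4.1 kcal/mol.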